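Let us start with what sits on the reacting atoms. On the board we draw `CCC(=O)[N-:9][N+:4](C)=[CH2:7]` and beside it `CCO[C:5]#[CH:1]`. In the first molecule C7 is a methylene end tied to N4, and N4 carries a methyl group and the formal plus charge. N9, the other neighbour of N4, carries the formal minus charge and a propanoyl group. In the second molecule the triple bond runs between C5 and C1. C5 bears an ethoxy group through its oxygen, and C1 bears a hydrogen. We have two ends on each molecule: C7 and N9 on one side, C1 and C5 on the other.

Each end of the first molecule must find an end of the second, and that can happen in two ways. The first way is drawn as `CCC(=O)[N-:9][N+:4](C)=[CH2:7].CCO[C:5]#[CH:1]>>CCO[C:5]1=[CH:1][CH2:7][N:4](C)[N:9]1C(=O)CC`. Here C7-C1 forms and N9-C5 forms, and the product is `CCOC1=CCN(C)N1C(=O)CC`. The carbon with the ethoxy group ends up bonded to nitrogen, and we call this the substituted carbon at nitrogen path. The second way is drawn as `CCC(=O)[N-:9][N+:4](C)=[CH2:7].CCO[C:5]#[CH:1]>>CCO[C:5]1=[CH:1][N:9](C(=O)CC)[N:4](C)[CH2:7]1`. Here C7-C5 forms and N9-C1 forms, and the product is `CCO[C:5]1=[CH:1][N:9](C(=O)CC)[N:4](C)[CH2:7]1`. The carbon with the ethoxy group ends up bonded to C7, and we call this the substituted carbon at carbon path. Both products hold a five-membered ring. On both paths C7-N4 drops to a single bond, and C1-C5, drawn triple in the alkyne, stands double in the product.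

What might the structures alone tell us about these two pairings? The forecaster reasoned that the acyl group on N9 would draw charge away and leave the iminium carbon C7 as the acceptor end of the dipole. The forecaster reasoned that the oxygen lone pair of the ethoxy group would push electron density along the triple bond onto C1. C1 should then be the nucleophilic terminus, and C5 should be the carbon best able to tolerate positive charge. From the structures one would expect the nucleophilic end of the alkyne to seek the electrophilic end of the dipole. The forecaster expected that C1 would bond to C7 and that C5 would join N9. The other pairing would join C5 to C7 and would ask C1 to bond to the anionic N9. The forecaster judged that this would be a mismatch of donor and acceptor sites. The forecaster expected that the substituted carbon at nitrogen path would have the lower barrier, and it judged that the gap could be given as a definite figure.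

Unless something else is named, an energy here is an electronic energy at ωB97M-V/def2-TZVP on geometries from B3LYP-D3(BJ)/def2-SVP in the gas phase and a barrier is counted from the separated molecules. On the order of the two barriers, the blind forecast that the substituted carbon at nitrogen path would have the lower barrier holds: the barrier in electronic energy above the separated molecules at ωB97M-V/def2-TZVP//B3LYP-D3(BJ)/def2-SVP in the gas phase on the substituted carbon at carbon path, 13.4 kcal/mol, is higher than that on the substituted carbon at nitrogen path, 7.2 kcal/mol. The blind forecast of 4.0 kcal/mol for the gap by which the substituted carbon at nitrogen path would lie below the other, both barriers taken in electronic energy above the separated molecules at ωB97M-V/def2-TZVP//B3LYP-D3(BJ)/def2-SVP in the gas phase, came out 2.2 kcal/mol too small.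

Side by side, the barrier in electronic energy above the separated molecules at ωB97M-V/def2-TZVP//B3LYP-D3(BJ)/def2-SVP in the gas phase of the substituted carbon at nitrogen path lies 6.2 kcal/mol below that of the substituted carbon at carbon path, and the substituted carbon at nitrogen path is favoured over the substituted carbon at carbon path, of the paths computed. Turning to the two products, the reaction energy in electronic energy between the separate, relaxed molecules of the two sides at ωB97M-V/def2-TZVP//B3LYP-D3(BJ)/def2-SVP in the gas phase on the substituted carbon at carbon path, -70.9 kcal/mol, and that on the substituted carbon at nitrogen path, -70.6 kcal/mol, are about the same. The board also gets a second pair of barriers beside the first: the barrier in electronic energy above the separated molecules at B3LYP-D3(BJ)/def2-SVP in the gas phase on the substituted carbon at nitrogen path, 1.7 kcal/mol, is lower than that on the substituted carbon at carbon path, 8.6 kcal/mol.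

Now we walk up to the two transition states and ask what sets them apart. By bond order is meant the Wiberg bond order in the IAO basis, by charge the IAO charge, at B3LYP-D3(BJ)/def2-SVP. As for where the saddle points sit along their paths, the transition state is early in both paths. The two paths are about the same in the mean share of their change in bond order that the two forming bonds have made and the charge on C7, all at the transition state.

The next question is how the two forming bonds share the change on each path. The synchronicity at the transition state of the substituted carbon at carbon path, 0.79, is larger than that at the transition state of the substituted carbon at nitrogen path, 0.54. Taking the bonds one by one, at the transition state of the substituted carbon at nitrogen path, C7-C1 is further along than N9-C5.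

Then we write down the charges on the two carbons of the triple bond, path by path. We note C1 with a charge of -0.32 e at the transition state of the substituted carbon at nitrogen path and C5 with a charge of 0.18 e. Beside them we note C1 with a charge of -0.29 e at the transition state of the substituted carbon at carbon path and C5 with a charge of 0.11 e.

Now the nitrogen N9 itself. The charge on N9 at the transition state of the substituted carbon at carbon path, -0.31 e, is more positive than that at the transition state of the substituted carbon at nitrogen path, -0.40 e. Does the charge on N9 at the transition state go along with the barrier in this pair?

In this pair the lower barrier in electronic energy above the separated molecules at ωB97M-V/def2-TZVP//B3LYP-D3(BJ)/def2-SVP in the gas phase goes with the more negative charge on N9 at the transition state.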